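What has to happen to the bonds in `C[C:4]1=[C:8](c2ccccc2F)[N:9](C)[C:6](=[O:2])[C:3]1=O>>C[C:4](/[C:8](c1ccccc1F)=[N:9]/C)=[C:3]=O.[C-:6]#[O+:2]`, and how high is the barrier of that step?

As drawn, from left to right, this step is a loss of carbon monoxide from a pyrrole-2,3-dione to an imidoylketene.

Two bonds have to break: N9-C6 and C6-C3. No new bond forms between atoms that are apart in the reactant; every other change is a change of bond order between atoms already joined. Now look at where these bonds sit. The reactant `C[C:4]1=[C:8](c2ccccc2F)[N:9](C)[C:6](=[O:2])[C:3]1=O` is a five-membered ring of N9, C6, C3, C4 and C8. N9 carries a methyl group and is joined to C6 and C8. C6 is a carbonyl carbon with O2 as its oxygen. C3, its neighbour in the ring, is a second carbonyl carbon, and its oxygen bears no label. C4 carries a methyl group and is double-bonded to C8. C8 carries a phenyl ring with a fluorine on the ring carbon next to the point of attachment.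

With N9-C6 and C6-C3 broken, C6 leaves the ring with O2 as its sole partner, and C6-O2 rises to a triple bond in carbon monoxide, `[C-]#[O+]`. What stays behind is the open chain `C[C:4](/[C:8](c1ccccc1F)=[N:9]/C)=[C:3]=O`. In it, N9-C8 rises to a double bond and C4-C8 drops to a single bond. C3-C4 rises to a double bond, so C3 now bears two double bonds, one to C4 and one to its oxygen.

Barriers from the reactant at its lowest located minimum, in electronic energy, in the gas phase, on geometries optimised at B3LYP-D3(BJ)/def2-SVP. The barrier of this step: 50.3 kcal/mol at B3LYP-D3(BJ)/def2-SVP; 47.7 kcal/mol at ωB97M-V/def2-TZVP; the move, -2.6 kcal/mol. Its class, 84 steps computed alike, has a median of -2.6 kcal/mol for that change, with eight of ten from -3.9 kcal/mol to -1.6 kcal/mol: this step lies inside that span. The barrier at B3LYP-D3(BJ)/def2-SVP with the class's median added came within 1.3 kcal/mol of the barrier at ωB97M-V/def2-TZVP in eight of ten or more of these steps: allow for as much on a next step of the class. For this step the sum is 47.7 kcal/mol and the barrier at ωB97M-V/def2-TZVP 47.7 kcal/mol: 0.0 kcal/mol apart, within the allowance.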